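What could the forecaster see, and what was hidden from it? It saw the two reactants, `C[C:2](C)=[CH2:6]` and `N=[C:9]=[O:4]`, the product `[H]/N=[C:9]1/[O:4][C:2](C)(C)[CH2:6]1`, the list of bonds that change, and the method. It saw no number of the calculation.

What do the drawn structures alone say? Two new bonds are needed, C6-C9 and C2-O4, and with them a ring of four atoms closes. C2 carries two methyl groups, and C6 is a methylene end. C9 sits between a nitrogen and O4.

How did the reasoning go from there? The forecaster reasoned that C9 should be the electrophilic site. It reasoned that the two methyl groups would push electron density onto C6, and that positive charge growing on C2 would be stabilised there. The forecaster therefore expected the carbon-carbon contact to be the tighter one at the saddle point, and it expected the carbon-oxygen contact to be the wider one. On the height of the barrier, the forecaster argued that joining two closed-shell partners into a four-membered ring should be electronically disfavoured. It thought that the product would offer no large drive, and that separating charge in the gas phase would be costly. With one bond pictured as mostly made and the other as mostly unmade, the forecaster guessed a central transition state.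

What has to be known next is the geometry. At the saddle point the calculation gives 1.77 Å for C6-C9 and 2.19 Å for C2-O4 at the transition state.

Distances alone do not tell how much bonding there is, and a measure is needed: by bond order is meant the Wiberg bond order in the IAO basis, by charge the IAO charge, at B3LYP-D3(BJ)/def2-SVP on the data set's geometries. On how much each new bond has changed: C6-C9 has made 61% of its change in bond order at the transition state, and C2-O4 has made 18% of its change in bond order. For the pair as a whole, the two forming bonds have made 40% of their change in bond order on average. Where does the charge sit? The calculation puts 0.29 e on C2 and -0.56 e on O4.

Now the energies, and here the convention must be fixed: the level is B3LYP-D3/TZVP in the gas phase and the energies are given in electronic energy, unless something else is named; a barrier is counted from the separate reactants, each as the data set optimised it on its own. The energies are the RGD1 data set's own, at B3LYP-D3/TZVP; the set assigned the saddle point to this reaction with a trained classifier and reports no path followed from it at a DFT level; bond orders and charges are ours, at B3LYP-D3(BJ)/def2-SVP on the data set's geometries. How high is the climb? The calculation gives a 45.3 kcal/mol barrier in electronic energy at B3LYP-D3/TZVP in the gas phase (above the separate reactants, each as the data set optimised it on its own). What does the product side return? The calculation gives a reaction energy of 5.1 kcal/mol in electronic energy at B3LYP-D3/TZVP in the gas phase (between the molecules of the two sides, each as the data set optimised it on its own). For the way back it gives a reverse barrier of 40.3 kcal/mol in electronic energy at B3LYP-D3/TZVP in the gas phase (above the product as the data set optimised it on its own).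

What became of each guess? On the carbon-carbon contact: the blind forecast of 2.00 Å for C6-C9 at the transition state came out 0.23 Å too long. On the carbon-oxygen contact: the forecast of 2.35 Å for C2-O4 came out 0.16 Å too long. On the place of the saddle point: the blind forecast that the transition state would be central does not hold: the saddle point is early. On the height: the blind forecast of 38.0 kcal/mol for the barrier in electronic energy at B3LYP-D3/TZVP in the gas phase (above the separate reactants, each as the data set optimised it on its own) came out 7.3 kcal/mol too low.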